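`C[CH2:3][NH:1][CH:8]=O`

Let us take this slowly and start with what stands on the board. C3 carries a methyl group, a hydrogen named H3 and one further hydrogen, and it is bonded to N1. N1 carries a hydrogen of its own and is bonded to C8. C8 is the formyl carbon, with one hydrogen and a doubly bonded oxygen, and N1 and C8 make up the amide linkage of the molecule.

We write the whole step out as `C[CH2:3][NH:1][CH:8]=O>>[H]/[N:1]=[CH:3]\C.O=[CH2:8]`.

Reading across the arrow, we can see which bonds must change. H3 leaves C3 and is found on C8 in the products. C8-H3 forms, C3-H3 breaks, N1-C8 breaks, and C3-N1 rises to a double bond. The right-hand side holds two molecules: C3 and N1 stay in one of them with the methyl group, and C8 sits in the other with its oxygen and two hydrogens. At the transition state the reacting atoms form a ring of four atoms, namely C3, N1, C8 and H3. We mark those four labels on the board and leave them there.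

We can now go through what the forecaster reasoned from these drawings. The forecaster judged four-center hydrogen shifts to be strongly disfavored. It reasoned that the overlap for the hydrogen in flight would be poor. It expected the amide group to lose its delocalization as N1-C8 was cut. The forecaster argued that the products would lie above the reactant. It expected all this to push the barrier up. The forecaster reasoned that a transition state on an uphill step should look like the products. It expected a late transition state. The forecaster thought that the hydrogen would start to leave C3 before it was properly bound to C8. It expected C3-H3 to change before C8-H3. It pictured a single motion with no intermediate, and it expected a path in one stage.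

Now we need numbers, and a word on what they mean. Barriers are counted from the minimum at the reactant end of the path; unless something else is named they are given in electronic energy, in the gas phase, at B3LYP-D3(BJ)/def2-SVP. For the bonds we need one more convention: by bond order is meant the Wiberg bond order in the IAO basis, by charge the IAO charge.

We walk along the path from the reactant end and keep our eyes on C8-H3, C3-H3 and N1-C8. Take this point on the climb. 24% into the stretch of the path in which the bonds change, the electronic energy at B3LYP-D3(BJ)/def2-SVP in the gas phase stands at 33.7 kcal/mol above the minimum at the reactant end of the path; C8-H3 is 2.00 Å long (bond order 0.02), C3-H3 is 1.11 Å long (0.91), N1-C8 is 1.46 Å long (0.97).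

Next we go to the top of the climb. Where does the transition state lie? The transition state comes at 60% of the stretch of the path in which the bonds change. What do the three bonds look like there? 60% into the stretch of the path in which the bonds change, the electronic energy at B3LYP-D3(BJ)/def2-SVP in the gas phase stands at 86.8 kcal/mol above the minimum at the reactant end of the path; C8-H3 is 1.31 Å long (bond order 0.58), C3-H3 is 1.69 Å long (0.24), N1-C8 is 1.64 Å long (0.69).

For the height of the climb we write down a barrier of 86.8 kcal/mol in electronic energy above the minimum at the reactant end of the path at B3LYP-D3(BJ)/def2-SVP in the gas phase. Beside it stands a barrier of 87.7 kcal/mol in electronic energy above the minimum at the reactant end of the path at ωB97M-V/def2-TZVP//B3LYP-D3(BJ)/def2-SVP in the gas phase. The blind forecast of 68.0 kcal/mol for the barrier in electronic energy above the minimum at the reactant end of the path at B3LYP-D3(BJ)/def2-SVP in the gas phase was 18.8 kcal/mol too low.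

How do the bonds stand against each other at that saddle point? C8-H3 is further along than N1-C8 at the transition state, and C3-H3 is further along than N1-C8 at the transition state. On the position of the saddle point, the blind forecast that the transition state would be late holds: judged by how far the bond changes have come, the transition state is late.

Now the whole stretch: where does each bond reach the middle of its change? C3-H3 reaches half of its change at 53% of the stretch of the path in which the bonds change, and C8-H3 reaches half of its change at 56% of that stretch. N1-C8 reaches half of its change at 63% of that stretch. The blind forecast that C3-H3 would change before C8-H3 along the path does not hold: along the path C3-H3 and C8-H3 change together. As for the shape of the whole path, the forecast that the path would run in one stage holds: the path has a single stage.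

Past the saddle point we look at the same three bonds once more. 97% into the stretch of the path in which the bonds change, the electronic energy at B3LYP-D3(BJ)/def2-SVP in the gas phase stands at 63.3 kcal/mol above the minimum at the reactant end of the path; C8-H3 is 1.13 Å long (bond order 0.88), C3-H3 is 2.19 Å long (0.01), N1-C8 is 2.00 Å long (0.23). The point at 97% of that stretch is not the path's end: its energy stands 24.6 kcal/mol above the minimum at the product end of the path. The calculation gives a reaction energy of 38.7 kcal/mol in electronic energy between the minima at the two ends of the path at B3LYP-D3(BJ)/def2-SVP in the gas phase.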